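`N[C@@H](CO)/[CH:2]=[O+:1]\[O-:5]`

What is actually settled by drawing a ring? Three atoms make it up: C2, O1 and O5. In the reactant `N[C@@H](CO)/[CH:2]=[O+:1]\[O-:5]` they stand in a chain, C2 doubly bonded to the positively charged O1, and O1 singly bonded to the negatively charged O5. In the product `NC(CO)[CH:2]1[O:5][O:1]1` the formal charges are gone and a three-membered ring of one carbon and two oxygens is drawn. The carbon next to C2 keeps its amino group and its hydroxymethyl group on both sides of the arrow.

Reading the two drawings against each other gives the list of changes. C2-O5 forms. C2-O1 drops to a single bond. The oxygen-oxygen link is drawn single throughout.

That list leaves several things open, and a sceptic has to ask them one at a time. How long is C2-O5 at the top of the climb? Where on the path does that top lie? Do the changes come in one stage or in several? How high is the climb, and does the answer depend on the method?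

Two conventions must be fixed, or the numbers mean nothing. For bonding, the charges are IAO charges and the bond orders are of Wiberg's kind, in the IAO basis. For energies, unless something else is named, an energy here is an electronic energy at B3LYP-D3(BJ)/def2-SVP in the gas phase, and a barrier is counted from the minimum at the reactant end of the path.

Now walk from the reactant end and look at the distance between the carbon and the terminal oxygen near the start of the stretch: at 5% of the stretch of the path in which the bonds change the electronic energy at B3LYP-D3(BJ)/def2-SVP in the gas phase is 23.2 kcal/mol above the minimum at the reactant end of the path, with C2-O5 at 2.00 Å (bond order 0.36). Is this point the saddle point itself? In the calculation, the transition state comes at 5% of the stretch of the path in which the bonds change. Measured on the bonds, judged by how far the bond changes have come, the transition state is early.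

The next thing to know is the sequence of events. As for that, along the path the bonds change in one stage. A marker for the new bond is also available: C2-O5 reaches half of its change at 36% of the stretch of the path in which the bonds change.

Beyond that marker, the thing to watch is again the closing contact, together with the energy relative to the starting minimum. Toward the product end, at 75% of the stretch of the path in which the bonds change the electronic energy at B3LYP-D3(BJ)/def2-SVP in the gas phase is 4.2 kcal/mol below the minimum at the reactant end of the path, with C2-O5 at 1.60 Å (bond order 0.82).

What remains is the height of the climb, and whether a single method can be trusted with it. The path's own geometry level yields a barrier of 23.2 kcal/mol in electronic energy above the minimum at the reactant end of the path at B3LYP-D3(BJ)/def2-SVP in the gas phase. A second energy evaluation on the same geometries returns a barrier of 21.2 kcal/mol in electronic energy above the minimum at the reactant end of the path at ωB97M-V/def2-TZVP//B3LYP-D3(BJ)/def2-SVP in the gas phase.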